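The step as drawn is `CN(C)C(=O)C[C:5](C)([CH3:2])[Se@:3](C)=[O:8]>>CN(C)C(=O)C[C:5](C)=[CH2:2].C[Se:3][OH:8]`. As drawn, from left to right, this step is a selenoxide syn elimination. C5 carries four groups: Se3, a methyl group, the C2 methyl group that holds H2, and a methylene group joined to the carbonyl carbon of a dimethylamide group. Se3 carries C5, a further methyl group and O8, to which it is drawn with a double bond, and it is drawn as a stereocentre. H2 passes from C2 to O8: the H2-C2 bond breaks and the H2-O8 bond forms. The C5-Se3 bond breaks in the same step, and C2-C5 rises to a double bond. Two products result. One is an alkene, with C2 as a methylene end and C5 bearing the methyl group and the methylene group joined to the amide carbonyl. The other holds Se3 between its methyl group and O8, and O8 bears the former H2; the selenium-oxygen bond is drawn single in this product. No structure was relaxed in a solvent model: each such model acts on the gas-phase geometries as they are; one level serves throughout, B3LYP-D3(BJ)/def2-SVP, and the energies are electronic; barriers are heights above the reactant at its lowest located minimum. In a conductor-like polarizable continuum model of acetonitrile this step's barrier is 19.6 kcal/mol; in the SMD (solvation model based on density) continuum model of acetonitrile it is 19.1 kcal/mol, a shift of -0.5 kcal/mol with the change of model. Looking at all 148 counted steps of this class, the barrier shifts by a median of -0.4 kcal/mol, in eight of ten steps by -0.7 kcal/mol to -0.1 kcal/mol; this step belongs to those counted and lies within that span. As for a further step of this class, the class's rule gives that step's barrier in the SMD model of acetonitrile as the one in the conductor-like model of acetonitrile less 0.4 kcal/mol, the margin being 0.3 kcal/mol (so far does the span reach from its median); that margin is on the change of model alone; the margin of this class is larger than half of its median shift (0.3 kcal/mol against 0.4 kcal/mol): in eight of ten counted steps the barrier shifts the same way, by -0.7 kcal/mol at one end and -0.1 kcal/mol at the other, so the class gives the direction and not the size. With this step's own numbers the rule reads 19.6 kcal/mol less 0.4 kcal/mol, or 19.2 kcal/mol; computed in the SMD model of acetonitrile, the barrier is 19.1 kcal/mol; the gap, 0.1 kcal/mol, lies inside the margin; without the 0.4 kcal/mol of the rule the gap is 0.5 kcal/mol. On the same geometries the more reliable ωB97M-V/def2-TZVP puts this step's gas-phase barrier 8.5 kcal/mol higher than B3LYP-D3(BJ)/def2-SVP does.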